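Bonds to keep track of in `CC(C)(c1cccc(F)c1)[C:6]#[CH:2].C[S:8][OH:4]>>CC(C)(c1cccc(F)c1)[C:6](=[CH2:2])[S@@:8](C)=[O:4]`: C2-H4 and C6-S8 form, O4-H4 breaks. H4 leaves O4 and lands on the terminal carbon C2, while S8 attaches to C6, the alkyne carbon that carries the quaternary centre with its two methyl groups and its fluorophenyl ring. Sulfur keeps its oxygen and its methyl group throughout. C2-C6 is drawn triple on the left and double on the right, and O4-S8 single on the left and double on the right.

The step drawn here, read from left to right, is a syn addition of a sulfenic acid to an alkyne over five centres, giving the vinyl sulfoxide.

One saddle point, then, and my question for these notes is what "the barrier" of it actually is. How high does it stand? Which number do I write down when someone asks? What happens to that number when the kind of energy changes, when the level changes, when the medium changes?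

Convention for everything below: energies are given in electronic energy at ωB97M-V/def2-TZVP//B3LYP-D3(BJ)/def2-SVP in the gas phase and a barrier is counted from the separated molecules, unless something else is named. On that footing the calculation finds a barrier of 9.6 kcal/mol above the separated molecules, in electronic energy at ωB97M-V/def2-TZVP//B3LYP-D3(BJ)/def2-SVP in the gas phase.

Now the kinds of energy, one at a time, starting from that bare electronic value. Zero-point energy comes in with a barrier of 8.5 kcal/mol above the separated molecules, in electronic energy with zero-point energy at ωB97M-V/def2-TZVP//B3LYP-D3(BJ)/def2-SVP in the gas phase. Enthalpy brings a barrier of 7.6 kcal/mol above the separated molecules, in enthalpy at ωB97M-V/def2-TZVP//B3LYP-D3(BJ)/def2-SVP in the gas phase. Free energy brings a barrier of 22.0 kcal/mol above the separated molecules, in free energy (harmonic, 1 atm) at ωB97M-V/def2-TZVP//B3LYP-D3(BJ)/def2-SVP in the gas phase. Switching the treatment of the low modes brings a barrier of 22.4 kcal/mol above the separated molecules, in free energy (low modes after Grimme, 1 atm) at ωB97M-V/def2-TZVP//B3LYP-D3(BJ)/def2-SVP in the gas phase.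

The last switch is the standard state. The standard state of a free energy is the reference concentration or pressure at which each species is taken to be present. With that changed, the harmonic treatment gives a barrier of 20.1 kcal/mol above the separated molecules, in free energy (harmonic, 1 M) at ωB97M-V/def2-TZVP//B3LYP-D3(BJ)/def2-SVP in the gas phase. The low-mode treatment gives a barrier of 20.5 kcal/mol above the separated molecules, in free energy (low modes after Grimme, 1 M) at ωB97M-V/def2-TZVP//B3LYP-D3(BJ)/def2-SVP in the gas phase.

Next, keep the geometries and swap the level. Side by side, the barrier in electronic energy above the separated molecules in the gas phase, always with the saddle point and the minima on both sides as optimised at B3LYP-D3(BJ)/def2-SVP, comes to 3.5 kcal/mol at B3LYP-D3(BJ)/def2-SVP, 14.2 kcal/mol at B3LYP/6-31G(d), 8.5 kcal/mol at ωB97X-D/def2-SVP, 10.0 kcal/mol at ωB97X-D/def2-TZVP and 9.6 kcal/mol at ωB97M-V/def2-TZVP. Counted against the level of the geometries, in electronic energy in the gas phase, the change from B3LYP-D3(BJ)/def2-SVP to B3LYP/6-31G(d)//B3LYP-D3(BJ)/def2-SVP raises the barrier, counted from the separated molecules, by 10.7 kcal/mol. Next, in electronic energy in the gas phase, the change from B3LYP-D3(BJ)/def2-SVP to ωB97X-D/def2-SVP//B3LYP-D3(BJ)/def2-SVP raises the barrier, counted from the separated molecules, by 5.0 kcal/mol. And in electronic energy in the gas phase, the change from B3LYP-D3(BJ)/def2-SVP to ωB97X-D/def2-TZVP//B3LYP-D3(BJ)/def2-SVP raises the barrier, counted from the separated molecules, by 6.5 kcal/mol.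

The medium comes last. With toluene, at B3LYP-D3(BJ)/def2-SVP, in electronic energy, a conductor-like polarizable continuum model of toluene in place of the gas phase raises the barrier, counted from the separated molecules, by 1.9 kcal/mol, and at B3LYP-D3(BJ)/def2-SVP, in electronic energy, the SMD (solvation model based on density) continuum model of toluene in place of the gas phase raises the barrier, counted from the separated molecules, by 2.1 kcal/mol. With acetonitrile, at B3LYP-D3(BJ)/def2-SVP, in electronic energy, a conductor-like polarizable continuum model of acetonitrile in place of the gas phase raises the barrier, counted from the separated molecules, by 3.3 kcal/mol, and at B3LYP-D3(BJ)/def2-SVP, in electronic energy, the SMD (solvation model based on density) continuum model of acetonitrile in place of the gas phase raises the barrier, counted from the separated molecules, by 3.4 kcal/mol.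

Where the step leads is the other end of the path, the vinyl sulfoxide. The step has a reaction energy of -16.0 kcal/mol between the minima at the two ends of the path, in electronic energy at B3LYP-D3(BJ)/def2-SVP in the gas phase. The step has a reaction energy of -22.4 kcal/mol between the minima at the two ends of the path, in electronic energy at ωB97M-V/def2-TZVP//B3LYP-D3(BJ)/def2-SVP in the gas phase.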